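Groups at the reacting atoms, straight off the drawing of `FC(F)[C:1]#[N+:2][S-:5].O=C/[CH:3]=[CH:4]/c1ccco1>>O=C[C@@H:3]1[S:5][N:2]=[C:1](C(F)F)[C@H:4]1c1ccco1`: C1 carries a difluoromethyl group, C3 an aldehyde group, and C4 a furan ring, joined through the ring carbon next to its oxygen.

As drawn, from left to right, this step is a 1,3-dipolar cycloaddition of a nitrile sulfide to an alkene.

On the left, the nitrile sulfide is an open chain: the difluoromethyl carbon, then C1 triple-bonded to N2, then S5 at the end, with a formal plus on N2 and a formal minus on S5. Its partner is an unsaturated aldehyde, with C3 and C4 joined by a double bond; each of these two carbons carries one hydrogen, and the aldehyde group and the furan ring are drawn trans across that bond. On the right stands one molecule, with a five-membered ring made of C3, S5, N2, C1 and C4, and no formal charges are drawn on it.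

Two bonds are new on the product side. C1-C4 forms, joining the nitrile carbon to the carbon with the furan ring. S5-C3 forms, joining the sulfur to the carbon with the aldehyde group. No bond is gone outright. C4-C3 drops to a single bond. C1-N2, drawn triple on the left, is drawn double on the right. C3 and C4 are stereocentres in the product, each drawn with a defined configuration.

By reaction energy is meant the difference between the separate, relaxed molecules of the two sides; only the level of the energy changes: the geometries are those of B3LYP-D3(BJ)/def2-SVP; the comparison is of electronic energies in the gas phase.

This step's reaction energy is -42.4 kcal/mol at B3LYP-D3(BJ)/def2-SVP and -37.8 kcal/mol at B3LYP-D3(BJ)/def2-TZVP: the reaction energy shifts by +4.6 kcal/mol.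

In this class, with 792 steps counted, the shift has a median of +3.6 kcal/mol, eight of ten from +2.7 kcal/mol to +4.7 kcal/mol; this step, one of those counted, lies inside that span.

For a further step of this class, its reaction energy at B3LYP-D3(BJ)/def2-SVP plus 3.6 kcal/mol stands for the one at B3LYP-D3(BJ)/def2-TZVP, usually to within 1.1 kcal/mol, that span's farthest reach from its median; the margin tells how well the one level can stand in for the other in this class, not how accurate either is.

Worked on this step, -42.4 kcal/mol plus 3.6 kcal/mol makes -38.8 kcal/mol; at B3LYP-D3(BJ)/def2-TZVP the calculation gives -37.8 kcal/mol; 1.0 kcal/mol apart, inside the margin.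

How often such an estimate holds was counted on some computed cases of the class; for further cases it may hold less often.

For steps much like this one the more reliable ωB97M-V/def2-TZVP puts the reaction energy about 14 kcal/mol lower than B3LYP-D3(BJ)/def2-TZVP does, which would make it about -52 kcal/mol for this step.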